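`[Pd+:2]<-1([C@H:4](C(=O)OC)[CH2:3]c2cccc(c2[C@H]2CN(C(=N2)N)C)Cl)<-[P:1](CCC[P:6]1(C)C)(C)C`

The organic partner is a methyl ester chain held on palladium through C4, with C3 beside it carrying a chlorinated aryl ring; that ring also bears a five-membered cyclic guanidine at the position next to the chain. The step reads `[Pd+:2]<-1([C@H:4](C(=O)OC)[CH2:3]c2cccc(c2[C@H]2CN(C(=N2)N)C)Cl)<-[P:1](CCC[P:6]1(C)C)(C)C>>[PdH+:2]<-1<-2(<-[CH:3](=[CH:4]2C(OC)=O)c2cccc(Cl)c2[C@H]2CN(C(=N2)N)C)<-[P:1](CCC[P:6]1(C)C)(C)C`. The step is the loss of a beta hydrogen from a cationic palladium alkyl to the metal. In the starting complex Pd2 bears bis(dimethylphosphino)propane. At the start H3 and C3 are held by Pd2 in an agostic contact, which the drawing leaves out. In the drawing Pd2-H3 forms while C3-H3 breaks; C3 joins Pd2 as part of the bound alkene. The complex holds one positive charge in all, with no counterion. The origin of both geometries and energies is OrbMol v2, which is a neural network potential.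

The forecaster was given the drawing, the type of step and a note on the start, and no number. It reasoned that the start already stood well along the path, with H3 resting on Pd2 and its bond to C3 stretched and weakened, leaving only the completion of the hydrogen transfer, with no site to open and no chain to rotate. It took the tight, strongly donating diphosphine and the positive charge to keep the metal electrophilic (mistakenly in the case of the diphosphine, whose donation makes the metal less electrophilic), and it judged the move shallow, with a low barrier. It then counted debts against the product: H3 ended opposite P6, a strong hydride donor facing a strong phosphine donor, and the ester on C4 made the new alkene a weaker donor to a cationic centre, with back-donation repaying only part. The aryl group on C3 offered conjugation, it reasoned, but its crowded neighbours twisted it from the alkene plane, and the basic ring nitrogen pointed away and counted for little. It therefore judged the step mildly uphill, with a barrier only a little above the end. From that uphill profile it placed the saddle point late and product-like, with Pd2-H3 almost fully formed and C3-H3 largely broken yet still short of a nonbonded separation.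

OrbMol v2 aims to copy ωB97M-V/def2-TZVPD, and a small network trained at that level on similar steps corrected its electronic energies. The calculated path runs from the first minimum through the transition state to the second minimum. The zero is the starting form, in gas-phase electronic energy, unless noted. This step has a barrier of 3.7 kcal/mol in electronic energy. The path began from one initial conformer. On the barrier in electronic energy the forecaster said 6.0 kcal/mol, which is 2.3 kcal/mol too high. Alongside it stands a barrier of 2.2 kcal/mol in free energy (298 K, one atmosphere, low modes after Grimme). The thermal terms were taken from the uncorrected potential. The end lies 1.7 kcal/mol above the start in electronic energy. The guess for the end minus the start in electronic energy, 4.0 kcal/mol, proved 2.3 kcal/mol too high. In free energy at 298 K, end minus start is 1.0 kcal/mol. One barrier of the step, forward or back, lies near the method's error. Zero-point energy is missing from the electronic energies, and a hydrogen moves in this step.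

For the geometry, the bond being broken comes first. C3-H3 runs from 1.21 Å in the first minimum to 1.70 Å in the transition state. On C3-H3 at the saddle point the forecaster said 1.50 Å, which is 0.20 Å too short. The bond being formed comes next. Pd2-H3 is 1.58 Å at the saddle point and 1.56 Å in the second minimum. The guess for Pd2-H3 in the transition structure, 1.60 Å, turned out 0.02 Å too long. The remaining contacts complete the picture at the metal. Pd2-C3 runs from 2.31 Å in the first minimum to 2.28 Å at the saddle. In the first minimum Pd2-C4 is 2.07 Å, at the transition state 2.17 Å, in the second minimum 2.28 Å. At the saddle point C4-C3 stands at 1.41 Å; it is 1.48 Å in the first minimum and 1.37 Å in the second minimum. Pd2-P6 runs from 2.25 Å in the first minimum to 2.33 Å at the saddle point and to 2.36 Å in the second minimum, and Pd2-P1 passes from 2.34 Å through 2.28 Å in the transition state to 2.25 Å. Last comes the arrangement around the metal and along the new alkene. At the start C4 stands across Pd2 from P1, at the end the former H3 from P6; forms with the ligands rearranged were not computed. The bound alkene ends with its two groups on opposite sides of the double bond.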